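`Fc1c(F)c(F)c(/[CH:8]=[CH:6]/[CH2:2][B:1](F)F)c(F)c1F`

At the reactant end of the path, boron B1 carries two fluorine atoms and is bonded to the methylene carbon C2. C2 is joined by a single bond to C6, and C6 is joined by a double bond to C8. C8 bears one hydrogen atom and a six-membered carbon ring with five fluorine atoms on it, so a chain of three carbons links boron to that ring. The step is drawn as `Fc1c(F)c(F)c(/[CH:8]=[CH:6]/[CH2:2][B:1](F)F)c(F)c1F>>Fc1c(F)c(F)c([C@H:8]([B:1](F)F)[CH:6]=[CH2:2])c(F)c1F`. The step drawn here, read from left to right, is a 1,3-borotropic shift of an allylboron compound. On the right-hand side B1 stands on C8, the carbon that bears the ring, and C2 has become the terminal methylene of a vinyl group. There C8 holds four different groups: hydrogen, B1, the ring and the vinyl group. B1-C8 forms and B1-C2 breaks. C6-C8 drops to a single bond, and C2-C6 rises to a double bond. The ring and the two fluorine atoms on B1 are drawn alike on both sides. Boron thus passes from one end of the three-carbon chain to the other, across C6.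

Following that passage takes energies and bond orders. What follows is electronic energy at B3LYP-D3(BJ)/def2-SVP in the gas phase wherever nothing else is named, with each barrier counted from the minimum at the reactant end of the path. Charges are IAO charges and bond orders are Wiberg bond orders in the IAO basis. The atoms to watch are B1, C2 and C8. Where does B1 stand relative to C2 and C8 near the start of the stretch in which the bonds change? At 1% of the stretch of the path in which the bonds change the electronic energy at B3LYP-D3(BJ)/def2-SVP in the gas phase is 14.0 kcal/mol above the minimum at the reactant end of the path, with B1-C8 at 2.48 Å (bond order 0.09), B1-C2 at 1.58 Å (0.92).

How high is the saddle point between the B1-C2 side and the B1-C8 side of the path? The calculation gives a barrier of 33.2 kcal/mol in electronic energy above the minimum at the reactant end of the path at B3LYP-D3(BJ)/def2-SVP in the gas phase. Beside it stands a barrier of 32.5 kcal/mol in electronic energy above the minimum at the reactant end of the path at ωB97M-V/def2-TZVP//B3LYP-D3(BJ)/def2-SVP in the gas phase. Where does the transition state lie? The transition state lies at 49% of the stretch of the path in which the bonds change. How far have the forming and breaking bonds changed at that point? The two forming and breaking bonds have made 52% of their change in bond order at the transition state, on average: by that measure (under 40% early, over 60% late) it is central; where it lies on the way, in per cent of the stretch, is another measure. Along the path the bonds change in one stage.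

What are the distances from B1 to C8 and to C2 close to the upper limit of the stretch? At 99% of the stretch of the path in which the bonds change the electronic energy at B3LYP-D3(BJ)/def2-SVP in the gas phase is 14.1 kcal/mol above the minimum at the reactant end of the path, with B1-C8 at 1.58 Å (bond order 0.89), B1-C2 at 2.60 Å (0.08). At 99% of that stretch the path is not yet at its end: the energy there lies 9.4 kcal/mol above the minimum at the product end of the path. The step as drawn has a reaction energy in electronic energy between the minima at the two ends of the path at B3LYP-D3(BJ)/def2-SVP in the gas phase that comes to 4.7 kcal/mol.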